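Notes to self: one aldehyde, one open-chain partner, two paths.

Start with the aldehyde, `N#Cc1cccc([CH:1]=[O:5])c1`. C1 is the carbonyl carbon: it bears O5 by a double bond, one hydrogen and a benzene ring. The cyano group stands on that same ring, meta to C1, with one ring carbon between the two substituted positions. O5 carries nothing else.

Then the partner, `[CH2:6]=[CH:2][CH:9]=[CH2:4]`. Only hydrogens sit on it. C6 and C4 are the methylene ends, C2 and C9 the inner carbons; C6-C2 and C9-C4 are drawn double, C2-C9 single.

The reaction as drawn on the exo side: `[CH2:6]=[CH:2][CH:9]=[CH2:4].N#Cc1cccc([CH:1]=[O:5])c1>>N#Cc1cccc([C@@H:1]2[CH2:6][CH:2]=[CH:9][CH2:4][O:5]2)c1`. Two bonds form, C6-C1 and C4-O5. C6 goes to the carbonyl carbon and C4 to the oxygen, so the six-membered ring of the product holds five carbons and one oxygen. C1-O5 drops to a single bond, C6-C2 and C9-C4 drop to single bonds, and C2-C9 rises to a double bond, the one double bond left in the new ring. The benzene ring and the cyano group keep every bond as drawn.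

Where is the fork, then? The bonds are the same two on both paths, and the paths go by the names exo and endo. The exo path is drawn ending at `N#Cc1cccc([C@@H:1]2[CH2:6][CH:2]=[CH:9][CH2:4][O:5]2)c1`, the endo path at `N#Cc1cccc([C@H:1]2[CH2:6][CH:2]=[CH:9][CH2:4][O:5]2)c1`; the two drawings are mirror images, but the handedness shown at C1 is arbitrary, since each path gives both enantiomers. On both paths the reacting atoms form a ring of six atoms at the transition state.

The forecaster reasoned from the structures alone. It reasoned that the cyano group would pull density out of the ring and lower the empty orbital at C1, and it thought that this would act on both paths equally. The forecaster argued that the aldehyde hydrogen would be too small to matter, which would leave the aryl ring as the one group that could lie inside or outside. The forecaster pictured the endo ring lying over the diene carbons. It reasoned that dispersion should favour that stacked contact, and it expected little repulsion from an unsubstituted diene. The forecaster expected the exo arrangement to lose that contact and gain nothing. The forecaster judged that the endo path would have the lower barrier, and it judged that the margin would be small.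

Unless something else is named, barriers are counted from the separated molecules and given in electronic energy, in the gas phase, at ωB97M-V/def2-TZVP//B3LYP-D3(BJ)/def2-SVP. The ordering of the two barriers: the blind forecast that the endo path would have the lower barrier holds: the barrier in electronic energy above the separated molecules at ωB97M-V/def2-TZVP//B3LYP-D3(BJ)/def2-SVP in the gas phase on the exo path, 25.9 kcal/mol, is higher than that on the endo path, 24.3 kcal/mol. The blind forecast of 1.2 kcal/mol for the gap by which the endo path would lie below the other, both barriers taken in electronic energy above the separated molecules at ωB97M-V/def2-TZVP//B3LYP-D3(BJ)/def2-SVP in the gas phase, came out 0.4 kcal/mol too small, which counts as a hit.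

The endo path is favoured over the exo path, of the paths computed, and the barrier in electronic energy above the separated molecules at ωB97M-V/def2-TZVP//B3LYP-D3(BJ)/def2-SVP in the gas phase of the exo path lies 1.6 kcal/mol above that of the endo path.

And the products? The reaction energy in electronic energy between the separate, relaxed molecules of the two sides at ωB97M-V/def2-TZVP//B3LYP-D3(BJ)/def2-SVP in the gas phase on the endo path, -25.6 kcal/mol, and that on the exo path, -25.6 kcal/mol, are about the same.

Now the saddle points themselves, with the same four end atoms to watch on each path: C6, C4, C1 and O5. Charges are IAO charges and bond orders are Wiberg bond orders in the IAO basis, at B3LYP-D3(BJ)/def2-SVP. Position along the path comes up next: the transition state is central in both paths. Then the two new bonds, each path in turn: at the exo transition state, C6-C1 and C4-O5 are about equally far along, and at the endo transition state, C6-C1 and C4-O5 are about equally far along. Setting progress and charges side by side, the two paths are about the same in the mean share of their change in bond order that the two forming bonds have made, the charge on C6, the charge on C4, the charge on C1, the charge on O5 and the synchronicity, all at the transition state.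

One more pair of barriers closes these notes: the barrier in electronic energy above the separated molecules at B3LYP-D3(BJ)/def2-SVP in the gas phase on the exo path, 20.7 kcal/mol, is higher than that on the endo path, 19.2 kcal/mol.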